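The groups at the reacting atoms can be read from the drawing itself: `C/[N+:5]([CH2-:3])=[CH:1]/C#N.CO/[CH:7]=[CH:6]/C>>CO[C@@H:7]1[CH2:3][N:5](C)[C@H:1](C#N)[C@H:6]1C`. A cyano group sits on C1 and a methyl group on the neighbouring N5, while the other molecule has a methoxy group on C7 and a methyl group on C6. The step drawn here, read from left to right, is a 1,3-dipolar cycloaddition of an azomethine ylide to an alkene. In the ylide, C1 is drawn double-bonded to N5, which holds the formal positive charge; C3, a methylene end attached to N5, holds the formal negative charge. In the alkene, C6 and C7 share the double bond, with the methyl and methoxy groups drawn trans across it. Two bonds form between the molecules: C1-C6 joins the carbon bearing the cyano group to the carbon bearing the methyl group, and C3-C7 joins the methylene end to the carbon bearing the methoxy group. C6-C7 and C1-N5 each drop to a single bond. New in the product is a five-membered ring of C1, N5, C3, C7 and C6, in which N5 is a neutral amine nitrogen and no formal charge remains. In this class two molecules meet at the saddle point; level, geometries and harmonic frequencies: B3LYP-D3(BJ)/def2-SVP, gas phase; both barriers count from the separated molecules. This step's numbers are for its endo transition state. Endo and exo go by the alkene's methyl group here, and not by its ether group. Vibrations keep half a quantum each even at absolute zero: the zero-point energy; its change on the way to the saddle point goes into the barrier. This step has an electronic barrier of 4.7 kcal/mol; with zero-point energy it stands at 6.3 kcal/mol: a correction of +1.6 kcal/mol. The class is counted over 62 steps: their median correction is +1.6 kcal/mol, and four in five of them fall between +1.2 kcal/mol and +1.8 kcal/mol; the step told here lies inside that range. A margin of 0.4 kcal/mol around the electronic barrier plus 1.6 kcal/mol took in at least four in five of these steps: keep it for a further step. Here: 6.3 kcal/mol by the sum, 6.3 kcal/mol by the calculation: 0.0 kcal/mol apart, inside the margin.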